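The 4-acetylphenyl member is drawn as `[CH:9]#[N+:5][NH-:4].CC(=O)c1ccc([C:6]#[CH:8])cc1>>CC(=O)c1ccc(-[c:6]2[cH:9][n:5][nH:4][cH:8]2)cc1`, and the pentafluorophenyl member as `[CH:9]#[N+:5][NH-:4].Fc1c(F)c(F)c([C:6]#[CH:8])c(F)c1F>>Fc1c(F)c(F)c(-[c:6]2[cH:9][n:5][nH:4][cH:8]2)c(F)c1F`. Each of the two reactions drawn here, read from left to right, is a 1,3-dipolar cycloaddition of a nitrile imine to an alkyne.

Both reactions start from the same nitrile imine, `[CH:9]#[N+:5][NH-:4]`. Its three heavy atoms form a chain: C9 carries one hydrogen and is triply bonded to N5, which bears the formal positive charge; N5 is singly bonded to N4, which carries one hydrogen and the formal negative charge. The other reactant in each case is a terminal alkyne: C8 carries a hydrogen, and C6, triply bonded to C8, carries an aryl ring. In both reactions two bonds form, C9-C6 and N4-C8, and a ring of five atoms closes, running C6, C9, N5, N4, C8. No bond is drawn as breaking: C9-N5 and C6-C8, triple in the reactants, remain as bonds of the new ring.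

The one group that is changed is the aryl ring on C6, and C6 is itself an atom that takes a new bond. In the 4-acetylphenyl member that ring is a benzene ring with an acetyl group para to the carbon joined to C6 and hydrogen on the remaining four positions; in the pentafluorophenyl member all five of those positions carry fluorine. The products are pyrazoles with hydrogen on N4, C8 and C9, and each member's aryl ring still on C6.

The level and the medium stay the same throughout: B3LYP-D3(BJ)/def2-SVP, in the gas phase; the two barriers have the same kind of zero: the separated molecules; one set of geometries, from B3LYP-D3(BJ)/def2-SVP, serves both kinds of energy, and the harmonic frequencies come from there too; which barrier is the lower is said only for gaps over 1.0 kcal/mol; to get the zero-point-corrected energy, the harmonic vibrations' zero-point energy is added to the electronic energy. For the 4-acetylphenyl member the barrier in electronic energy is 6.8 kcal/mol, for the pentafluorophenyl member it is 5.2 kcal/mol; the pentafluorophenyl member's is the lower by 1.6 kcal/mol. The 4-acetylphenyl member comes to a barrier of 7.7 kcal/mol in the zero-point-corrected energy, the pentafluorophenyl member to one of 6.3 kcal/mol; between the two lies a gap of 1.4 kcal/mol, the pentafluorophenyl member being the lower. With the change of the kind of energy the 4-acetylphenyl member's barrier moves by +0.9 kcal/mol and the pentafluorophenyl member's by +1.1 kcal/mol; with its sign, as the pentafluorophenyl member's barrier less the 4-acetylphenyl member's, the gap reads -1.6 kcal/mol and then -1.4 kcal/mol: a move of 0.2 kcal/mol. With 107 pairs of 111 reactions of this class counted, by size, the median move is 0.9 kcal/mol for a barrier and 0.1 kcal/mol for a gap, and eight gaps of ten move by 0.2 kcal/mol or less; the order that is called in electronic energy, in 50 pairs, stands in the zero-point-corrected energy in 50, is turned round in none and is too close to call in none; this pair is among those counted. When a further pair of the class is taken up, carry the gap over from electronic energy to the zero-point-corrected energy unchanged and allow 0.2 kcal/mol, which covers eight cases of ten; the barriers themselves move at least twice as far: 0.9 kcal/mol in the median against 0.1 kcal/mol; these numbers are on the change of the kind of energy alone, not on how true the harmonic treatment is. This pair's own move of the gap, 0.2 kcal/mol, lies within the 0.2 kcal/mol that covers eight cases of ten; and the order stands: the lower barrier is the pentafluorophenyl member's in electronic energy and in the zero-point-corrected energy.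

How often such an estimate holds was counted on some computed cases of the class; for further cases it may hold less often.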